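`c1ccc([C:1]([CH:8]=[C:7]=[O:10])=[O:6])cc1.FC(F)(F)[CH:3]=[O:9]>>FC(F)(F)[C@H:3]1[O:6][C:1](c2ccccc2)=[CH:8][C:7](=[O:10])[O:9]1`

`c1ccc([C:1]([CH:8]=[C:7]=[O:10])=[O:6])cc1.COC(=O)[CH:3]=[O:9]>>COC(=O)[C@H:3]1[O:6][C:1](c2ccccc2)=[CH:8][C:7](=[O:10])[O:9]1`

One class holds both reactions shown: taken from left to right as drawn, either one is a [4+2] cycloaddition of an alpha-oxoketene with a carbonyl compound to a 1,3-dioxin-4-one.

The single change between the two reactions is the group on C3: a trifluoromethyl group in the trifluoromethyl member, a methoxycarbonyl group in the methoxycarbonyl member. On the left-hand side of each reaction stand two molecules. One is the same in both members, the alpha-oxoketene: C1 carries a phenyl ring, is double-bonded to O6 and singly bonded to C8, and C8 is double-bonded to C7, which is double-bonded to O10. The other is the carbonyl compound, whose C3 carries one hydrogen and the varied group and is double-bonded to O9. On the right-hand side of each reaction stands one molecule, built on a six-membered ring with two oxygen atoms in it. Its ring runs from C3 through O6, C1, C8, C7 and O9 back to C3. Two bonds form, the same in both members: O6-C3 and C7-O9. None breaks. Three double bonds of the left-hand side are gone: C3-O9 drops to a single bond, O6-C1 drops to a single bond and C8-C7 drops to a single bond. C1-C8 rises to a double bond. The varied group stands directly on an atom whose bonds change. On the left-hand side it is attached to the carbonyl carbon C3; on the right-hand side it is attached to the ring carbon C3, which lies between O6 and O9.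

In the solvent model no structure is relaxed again: reactants and products stand as optimised in the gas phase; the level B3LYP-D3(BJ)/def2-SVP and electronic energy are common to the four reaction energies; a reaction energy is, for both members, the difference between the separate, relaxed molecules of the two sides, left-hand side subtracted from right-hand side; two reaction energies within 1.0 kcal/mol of each other are too close to call; otherwise the more negative one is named as the lower. The trifluoromethyl member has a reaction energy of -36.5 kcal/mol in the gas phase, the methoxycarbonyl member one of -35.3 kcal/mol: a difference of 1.2 kcal/mol, and the trifluoromethyl member lies lower. The trifluoromethyl member's reaction energy in a conductor-like polarizable continuum model of toluene amounts to -35.6 kcal/mol, the methoxycarbonyl member's to -34.6 kcal/mol; the two differ by 1.0 kcal/mol: too close to call. The difference, the methoxycarbonyl member's reaction energy less the trifluoromethyl member's, is itself a reaction energy: that of a formal exchange, the methoxycarbonyl member's reaction run forwards and the trifluoromethyl member's run backwards. Between the gas phase and the conductor-like model of toluene the shifts in reaction energy are +0.9 kcal/mol for the trifluoromethyl member, +0.7 kcal/mol for the methoxycarbonyl member: the difference goes from +1.2 kcal/mol to +1.0 kcal/mol, a change of 0.2 kcal/mol. The count for this class covers 824 pairs built from 468 reactions: by size, reaction energies shift by 0.9 kcal/mol in the median and differences change by 0.3 kcal/mol; eight in ten differences change by no more than 0.6 kcal/mol; a lower member can be named in the gas phase in 551 pairs: in the conductor-like model of toluene the same member is lower in 524, the other in none, and the call is too close in 27; this pair is part of that count. If the pair is a new one of this class, the difference in the conductor-like model of toluene can be put equal to the one in the gas phase, a rule that is off by 0.6 kcal/mol or less eight times out of ten; the ranking is kept in 524 of 551 ranked pairs; single reaction energies are shifted at least twice as much, 0.9 kcal/mol against 0.3 kcal/mol in the median; agreement between the two settings is counted; the accuracy of the continuum model is a separate matter. The rule, applied to this pair, misses by 0.2 kcal/mol, within the 0.6 kcal/mol allowed; and a ranking is possible in the gas phase (the trifluoromethyl member lower) but not in the conductor-like model of toluene.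

How often such an estimate holds was counted on some computed cases of the class; for further cases it may hold less often.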